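Start with the groups on the reacting atoms, as drawn in this reaction: `C=[C:7](C(N)=O)[C:5]#[N:8]>>C=[C:7](C(N)=O)[N+:8]#[C-:5]`.

In this step a carbon-nitrogen bond forms and a carbon-carbon bond breaks; the steps of its class, steps that start from one molecule, taken from two public data sets and computed anew, all share this pattern of bonds between the same elements. The class takes in which changing bonds share an atom and leaves out all else in a structure; in size the members go up to 10 non-hydrogen atoms.

What do you see at C7? This carbon carries three substituents: a methylene end joined to it by a double bond, a primary amide group attached through the amide carbon, and the cyano group attached through C5. C7 bears no hydrogen. And the cyano group itself? C5 has two neighbours, C7 by a single bond and N8 by a triple bond, and N8 has C5 as its only neighbour. Neither C5 nor N8 bears a hydrogen or a formal charge in the reactant. The whole molecule is an alkene with both of its substituents on the one carbon C7. Which bonds change? There are two, and both sit at C7: C7-C5 breaks, and C7-N8 forms. What is new in the product? C7 now bears an isocyano group, attached through N8. N8 carries a formal positive charge, and C5, now terminal, carries a formal negative charge.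

The two barriers are taken from the minimum at the reactant end of the path; one level serves throughout, B3LYP-D3(BJ)/def2-SVP in the gas phase, for geometries and harmonic frequencies too; in this class one molecule passes through the saddle point. At absolute zero the vibrations still hold energy, the zero-point energy; its change up to the saddle point corrects the electronic barrier. -2.0 kcal/mol: that is the correction of this step, whose barrier is 60.5 kcal/mol in electronic energy and 58.5 kcal/mol with zero-point energy. Among 250 steps of this class the correction runs from -3.1 kcal/mol to -1.7 kcal/mol in four cases of five, with -2.1 kcal/mol as its median; the step told here lies inside that range. The rule to carry over: electronic barrier less 2.1 kcal/mol gives the barrier with zero-point energy, within 1.0 kcal/mol for at least four in five counted steps. Here: 58.4 kcal/mol with the median correction, 58.5 kcal/mol by the calculation: 0.1 kcal/mol apart, inside the margin.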